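`F[C:4]([CH:9]=[CH2:7])=[CH2:5].COC(=O)[C:1](SC)=[CH2:8]`

Six atoms form the ring in which the bonds change: C7, C9, C4 and C5 of the diene `F[C:4]([CH:9]=[CH2:7])=[CH2:5]`, and C8 and C1 of its partner. In the methylthio member that partner is `COC(=O)[C:1](SC)=[CH2:8]`, and the whole reaction is drawn as `F[C:4]([CH:9]=[CH2:7])=[CH2:5].COC(=O)[C:1](SC)=[CH2:8]>>COC(=O)[C@:1]1(SC)[CH2:5][C:4](F)=[CH:9][CH2:7][CH2:8]1`. In the fluoro member the partner is `COC(=O)[C:1](F)=[CH2:8]`, and the reaction is `F[C:4]([CH:9]=[CH2:7])=[CH2:5].COC(=O)[C:1](F)=[CH2:8]>>COC(=O)[C@:1]1(F)[CH2:5][C:4](F)=[CH:9][CH2:7][CH2:8]1`. C7-C8 and C5-C1 are the two new bonds; C8-C1, C4-C5 and C7-C9 drop to single bonds, and C9-C4 rises to a double bond. The two reactions differ in one group only, methylthio against fluoro, and that group sits on C1, an atom that gains a bond; C1 also carries the ester group. What does this exchange do to the barrier, and what does it do to each of the two new bonds at the transition state?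

Unless something else is named, an energy here is an electronic energy at ωB97M-V/def2-TZVP on geometries from B3LYP-D3(BJ)/def2-SVP in the gas phase and a barrier is counted from the separated molecules. In the calculation, going from the fluoro member to the methylthio member lowers the barrier in electronic energy above the separated molecules at ωB97M-V/def2-TZVP//B3LYP-D3(BJ)/def2-SVP in the gas phase by 4.1 kcal/mol, from 20.2 kcal/mol to 16.1 kcal/mol.

The bond to ask about now is C5-C1, the one that closes at the atom bearing the group. How long is it at the two transition states? In the optimised structures, C5-C1 at the transition state of the methylthio member, 2.96 Å, is longer than that bond at the transition state of the fluoro member, 2.43 Å. Next comes C7-C8, at the neighbouring atom C8. In the same structures, C7-C8 at the transition state of the methylthio member, 1.96 Å, is shorter than that bond at the transition state of the fluoro member, 2.11 Å.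

How far have the forming bonds come? The bond orders are of Wiberg's kind, in the IAO basis, at B3LYP-D3(BJ)/def2-SVP. For the two members, the mean share of their change in bond order that the two forming bonds have made at the transition state of the fluoro member, 35%, and that at the transition state of the methylthio member, 31%, are about the same. Which bond has come further in the methylthio member? In that structure, C7-C8 is further along than C5-C1 at the transition state of the methylthio member. How evenly do the two bonds change? The calculation finds that the synchronicity at the transition state of the methylthio member, 0.38, is smaller than that at the transition state of the fluoro member, 0.75. Where on the path do the two transition states stand? Here the transition state is early in both members.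

Where does the step end? For the product side, the reaction energy in electronic energy between the separate, relaxed molecules of the two sides at ωB97M-V/def2-TZVP//B3LYP-D3(BJ)/def2-SVP in the gas phase for the fluoro member, -49.2 kcal/mol, and that for the methylthio member, -48.6 kcal/mol, are about the same. For comparison, the barrier in electronic energy above the separated molecules at B3LYP-D3(BJ)/def2-SVP in the gas phase for the fluoro member, 13.6 kcal/mol, is higher than that for the methylthio member, 7.4 kcal/mol. And the C5-C1 distance at the transition state, how does it go with the barrier?

In this pair the lower barrier in electronic energy above the separated molecules at ωB97M-V/def2-TZVP//B3LYP-D3(BJ)/def2-SVP in the gas phase goes with the longer C5-C1 distance at the transition state.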